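To make and break in `CO[C:3](C[CH3:6])=[O:8]>>CO[C:3]1([OH:8])C[CH2:6]1`: C6-C3 and O8-H6 form, and C6-H6 breaks. A class means here the same pattern of bonds that form, break or change their order, between the same elements; its members are steps of two public data sets, computed anew.

The reactant is methyl propanoate, a neutral ester. C3 is its carbonyl carbon, with three neighbours as drawn: the carbonyl oxygen O8, the oxygen of the methoxy group, and the methylene carbon of the chain. C6 is the terminal methyl carbon of that chain, joined to the methylene, and H6 is one of its three hydrogens. Along the drawn skeleton, C6 and C3 stand two bonds apart with the methylene between them, and H6 and O8 stand four bonds apart.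

One molecule goes to one molecule: no second partner is drawn, and neither side carries a formal charge. C3-O8 drops to a single bond. H6 passes from C6 to O8. The methoxy group stays on C3 as drawn, and the chain methylene keeps both of its hydrogens. That makes two bonds that form, one that breaks and one that changes its order.

At the saddle point the reacting atoms form a ring of four atoms, running C3, O8, H6, C6.

The product is `CO[C:3]1([OH:8])C[CH2:6]1`, a cyclopropane. The new C6-C3 bond closes a three-membered ring made of C3, the methylene carbon and C6. O8 is now a hydroxyl oxygen bearing the former H6, C3 now has four neighbours, with the hydroxyl and the methoxy group on it beside its two ring bonds, and C6 is a ring methylene.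

On geometries from B3LYP-D3(BJ)/def2-SVP throughout: electronic energies in the gas phase, with barriers from the minimum at the reactant end of the path. 91.3 kcal/mol at M06-2X/def2-TZVP, 90.4 kcal/mol at ωB97M-V/def2-TZVP: this step's barrier moves by -0.9 kcal/mol between the two. For that change the class's median is -0.4 kcal/mol over 95 steps computed alike; eight of ten lie between -1.8 kcal/mol and +0.6 kcal/mol; this step lies inside that span. The class's median move, -0.4 kcal/mol, is small: what counts on a next step of this class computed alike is the allowance: the barrier at M06-2X/def2-TZVP with the median added came within 1.4 kcal/mol of the barrier at ωB97M-V/def2-TZVP in eight of ten or more of these steps. This step's own sum, 90.9 kcal/mol, misses its barrier at ωB97M-V/def2-TZVP by 0.5 kcal/mol: within the allowance; without the median added the miss is 0.9 kcal/mol; this step is itself among the 95 steps counted.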